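Bonds first: in `c1cc(-[c:7]2[cH:10]cc[c:2]([O:11][CH2:3][CH:8]=[CH2:4])[cH:6]2)co1>>C1=C[CH:10]=[C:7](c2ccoc2)[C@@H:6]([CH2:4][CH:8]=[CH2:3])[C:2]1=[O:11]`, C6-C4 forms and O11-C3 breaks. Reading the start: O11 sits on ring carbon C2 and carries the allyl chain, running C3, C8, C4. C6 is the ring carbon between C2 and C7, and C7 bears the furan ring. The chain therefore leaves oxygen at C3 and arrives on carbon at its other end, C4.

The rest of the drawing comes with those two changes. C2-O11 rises to a double bond, which gives a ketone at C2. C3-C8 rises to a double bond and C8-C4 drops to a single bond, which relocates the double bond of the chain. In the ring, C6-C2 and C7-C6 each drop to a single bond and C10-C7 rises to a double bond. C6 ends up as a saturated carbon with one hydrogen and the allyl chain on it.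

The step drawn here, read from left to right, is a Claisen-type [3,3]-sigmatropic rearrangement of an allyl vinyl or allyl aryl ether, sulfide or amine.

Six of the eight labelled atoms form a ring at the saddle point, in the chair shape.

Open questions for later me: how high does the saddle point lie above the reactant? How far does that number move from one kind of energy to the next? And where does the path end, relative to where it began?

The barrier of one saddle point can be quoted as several different numbers. Convention for these notes: the level is ωB97M-V/def2-TZVP//B3LYP-D3(BJ)/def2-SVP in the gas phase, the energies are given in electronic energy and a barrier is counted from the reactant at its lowest located minimum, unless something else is named.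

Start from bare electronic energy: the step faces a 38.6 kcal/mol barrier in electronic energy above the reactant at its lowest located minimum at ωB97M-V/def2-TZVP//B3LYP-D3(BJ)/def2-SVP in the gas phase. Zero-point energy goes in next, and the step faces a 37.3 kcal/mol barrier in electronic energy with zero-point energy above the reactant at its lowest located minimum at ωB97M-V/def2-TZVP//B3LYP-D3(BJ)/def2-SVP in the gas phase. Enthalpy comes after that, with a 36.9 kcal/mol barrier in enthalpy above the reactant at its lowest located minimum at ωB97M-V/def2-TZVP//B3LYP-D3(BJ)/def2-SVP in the gas phase.

Free energy is the next stop, and here the step has a 38.4 kcal/mol barrier in free energy (harmonic, 1 atm) above the reactant at its lowest located minimum at ωB97M-V/def2-TZVP//B3LYP-D3(BJ)/def2-SVP in the gas phase. Written as a shift, the barrier, counted from the reactant at its lowest located minimum, moves by 0.2 kcal/mol when free energy (harmonic, 1 atm) takes the place of electronic energy at B3LYP-D3(BJ)/def2-SVP in the gas phase: the two values count as about the same.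

Now the low modes. The treatment after Grimme gives each vibration an entropy between that of a harmonic oscillator and that of a free rotor, closer to the rotor the softer the vibration, while zero-point energy and enthalpy stay harmonic. With it, the step has a 37.9 kcal/mol barrier in free energy (low modes after Grimme, 1 atm) above the reactant at its lowest located minimum at ωB97M-V/def2-TZVP//B3LYP-D3(BJ)/def2-SVP in the gas phase.

Last comes the standard state. The harmonic treatment then has a 38.4 kcal/mol barrier in free energy (harmonic, 1 M) above the reactant at its lowest located minimum at ωB97M-V/def2-TZVP//B3LYP-D3(BJ)/def2-SVP in the gas phase. The treatment after Grimme has a 37.9 kcal/mol barrier in free energy (low modes after Grimme, 1 M) above the reactant at its lowest located minimum at ωB97M-V/def2-TZVP//B3LYP-D3(BJ)/def2-SVP in the gas phase.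

Now the end of the path. The step shows a reaction energy that comes to 8.1 kcal/mol in electronic energy between the minima at the two ends of the path at ωB97M-V/def2-TZVP//B3LYP-D3(BJ)/def2-SVP in the gas phase. The calculation also gives a reaction energy that comes to 8.7 kcal/mol in electronic energy between the minima at the two ends of the path at B3LYP-D3(BJ)/def2-SVP in the gas phase.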